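Let us read the board before anything else: `[CH:7]#[N+:8][NH-:2].Clc1ccc(C[C:6]#[CH:5])cc1>>Clc1ccc(C[c:6]2[cH:7][n:8][nH:2][cH:5]2)cc1` On the left, C7 carries one hydrogen and a triple bond to N8. N8 bears the positive charge, and N2 at the far end carries a hydrogen and the negative charge. On the alkyne, the terminal carbon C5 carries one hydrogen. Its neighbour C6 bears the substituent, a methylene group joined to a benzene ring with chlorine para to that methylene. Two new bonds are drawn: C7-C6 and N2-C5. The product has a five-membered ring of C6, C7, N8, N2 and C5, with the methylene group still on C6 and hydrogens on C7, N2 and C5. Both triple bonds on the left, C7-N8 and C6-C5, end up inside that ring.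

The step drawn here, read from left to right, is a 1,3-dipolar cycloaddition of a nitrile imine to an alkyne.

We optimise the saddle point and the minima on both sides at B3LYP-D3(BJ)/def2-SVP, and each other level is a single point on those structures. How high is the barrier? And how far does that number differ from level to level? The level is B3LYP-D3(BJ)/def2-SVP in the gas phase, the energies are given in electronic energy and a barrier is counted from the separated molecules, unless something else is named.

We take the other levels one at a time, starting with the one that shares the basis set. In electronic energy in the gas phase, the change from B3LYP-D3(BJ)/def2-SVP to B3LYP/def2-SVP//B3LYP-D3(BJ)/def2-SVP raises the barrier, counted from the separated molecules, by 6.1 kcal/mol. Next we change the basis set alone. In electronic energy in the gas phase, the change from B3LYP-D3(BJ)/def2-SVP to B3LYP-D3(BJ)/def2-TZVP//B3LYP-D3(BJ)/def2-SVP raises the barrier, counted from the separated molecules, by 2.1 kcal/mol. Then functional and basis set both change. In electronic energy in the gas phase, the change from B3LYP-D3(BJ)/def2-SVP to M06-2X/6-31G(d)//B3LYP-D3(BJ)/def2-SVP raises the barrier, counted from the separated molecules, by 1.1 kcal/mol.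

What, then, are the barriers themselves, with one further level added at the end? Keeping the structures of the saddle point and of the minima on both sides as B3LYP-D3(BJ)/def2-SVP gave them, the barrier in electronic energy above the separated molecules in the gas phase is 5.8 kcal/mol at B3LYP-D3(BJ)/def2-SVP, 11.9 kcal/mol at B3LYP/def2-SVP, 7.9 kcal/mol at B3LYP-D3(BJ)/def2-TZVP, 6.9 kcal/mol at M06-2X/6-31G(d) and 6.8 kcal/mol at PBE0-D3(BJ)/def2-TZVP.

Now the two ends of the arrow: how much energy separates the two sides? The calculation arrives at a reaction energy that comes to -109.1 kcal/mol between the separate, relaxed molecules of the two sides, in electronic energy at B3LYP-D3(BJ)/def2-SVP in the gas phase. Going through the levels in the same order, we write down a reaction energy that comes to -103.9 kcal/mol between the separate, relaxed molecules of the two sides, in electronic energy at B3LYP/def2-SVP//B3LYP-D3(BJ)/def2-SVP in the gas phase. Then comes a reaction energy that comes to -101.1 kcal/mol between the separate, relaxed molecules of the two sides, in electronic energy at B3LYP-D3(BJ)/def2-TZVP//B3LYP-D3(BJ)/def2-SVP in the gas phase. Next on the board stands a reaction energy that comes to -115.1 kcal/mol between the separate, relaxed molecules of the two sides, in electronic energy at M06-2X/6-31G(d)//B3LYP-D3(BJ)/def2-SVP in the gas phase. Our final entry is a reaction energy that comes to -113.4 kcal/mol between the separate, relaxed molecules of the two sides, in electronic energy at PBE0-D3(BJ)/def2-TZVP//B3LYP-D3(BJ)/def2-SVP in the gas phase.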